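`[CH2:1]=[N+:2]=[N-:5].FC(F)(F)[N:3]=[CH2:4]`

Notes on this one, for later. The ring where the bonds change is a ring of five reacting atoms at the saddle point, C1, N2, N5, N3 and C4, taken in that order and closed back to C1, and all five can be picked out of the reaction as drawn: `[CH2:1]=[N+:2]=[N-:5].FC(F)(F)[N:3]=[CH2:4]>>FC(F)(F)[N:3]1[N:5]=[N:2][CH2:1][CH2:4]1`.

As drawn, from left to right, this step is a 1,3-dipolar cycloaddition of a diazo compound to an imine.

The left partner, `[CH2:1]=[N+:2]=[N-:5]`, is diazomethane: a chain of three heavy atoms with C1 at one end, N2 in the middle and N5 at the other end. C1 is a methylene end with two hydrogens. N2 carries the formal plus charge. N5 carries the formal minus charge and has no substituent at all. The other partner, `[CH2:4]=[N:3]C(F)(F)F`, is the imine: C4 is again a methylene end with two hydrogens, joined by a double bond to N3. N3 carries a trifluoromethyl group, bonded through its carbon, with three fluorines on that carbon. That group is the one substituent other than hydrogen anywhere in the reacting system. It stands directly on the reacting atom N3 and one bond away from C4.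

Now the account of the bonds, read off the two sides of the arrow. Two bonds form. C1-C4 forms and joins the two methylene ends. N5-N3 forms and joins the terminal nitrogen of the diazo unit to the imine nitrogen, the one with the trifluoromethyl group. So the carbon end of one partner goes to the carbon of the other, and the nitrogen end goes to the nitrogen. C1-N2 drops to a single bond. C4-N3 drops to a single bond. N2-N5 is drawn as a double bond on both sides of the arrow. No bond breaks: every pair of atoms bonded in the partners is still bonded in the product, `FC(F)(F)N1CCN=N1`.

In that product a ring runs N3, N5, N2, C1, C4 and back to N3, with three nitrogens in a row. N3 has three neighbours: C4, N5 and the carbon of the trifluoromethyl group. C1 and C4 each still carry their two hydrogens. The formal charges of the diazo unit are gone from the drawn product.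

How far a bond has come means the share that it has made of its change in Wiberg bond order between the path's two ends; energies are electronic, at B3LYP-D3(BJ)/def2-SVP, in the gas phase, counted from the complex of the two partners.

The barrier comes to 10.1 kcal/mol, the reaction energy to -22.9 kcal/mol.

The saddle point in numbers: C1-C4 2.01 Å (bond order 0.48) and N5-N3 2.45 Å (bond order 0.20).

On the mean the two forming bonds have come 33% of their way at the saddle point; the 53 steps of its class computed alike show a median of 37%, eight of ten between 33% and 41%: this step lies at the lower edge of that span, within a point of its end.

Cut in two at their median reaction energy, -14.6 kcal/mol, these steps part so: the more downhill half has its saddle points at a median of 34%, the other half at 40%: in this class the bonds have come less far at the saddle points of the more downhill steps; this step is of the more downhill half.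

Beside two other classes computed alike, from the most downhill on, each with its median reaction energy and the median of how far the bonds have come at its saddle points: 66 steps of the kind a 1,3-dipolar cycloaddition of a carbonyl oxide to an alkene: -52.5 kcal/mol, 21%; this step's own class, 53 steps: -14.6 kcal/mol, 37%; 53 steps of the kind a 1,3-dipolar cycloaddition of a diazo compound to a nitrile: -10.0 kcal/mol, 33%.

Of every 100 steps of this step's class 60 have the bond in C1-C4's place further along at the saddle point, 0 the one in N5-N3's place, and in 40 the two are level or no call can be made; in this step C1-C4 is the further along.

On a next step of this step's class allow for 4 points to either side of the class's median: eight of ten or more of its steps lie within that; less far the more downhill that next step is.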